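The structure `CO[C:9]1=[N:7][C@@H:5](c2ccc(Br)cc2)[CH2:1]1` contains a four-membered ring. A methoxy group sits on C9, which carries a double bond to N7; C5 bears a para-bromophenyl group and one hydrogen, and C1 is a methylene carbon bonded to both C5 and C9. N7 bears no substituent and stands between C9 and C5. The step as drawn runs `CO[C:9]1=[N:7][C@@H:5](c2ccc(Br)cc2)[CH2:1]1>>CO[C:9](/[N:7]=[CH:5]/c1ccc(Br)cc1)=[CH2:1]`. As drawn, from left to right, this step is a four-electron ring opening of a 1-azetine. Setting the two sides against each other, C1-C5 breaks, C1-C9 rises to a double bond, N7-C5 rises to a double bond and C9-N7 drops to a single bond. The ring is gone in the product, where C9 carries the methoxy group between a methylene end and N7.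

How high is the saddle point that separates the two ends? Does one number describe that height, or does it change with the kind of energy quoted and with the level of theory at fixed geometry? And on which side of the reactant does the product lie?

Barriers are counted from the reactant at its lowest located minimum; unless something else is named they are given in electronic energy, in the gas phase, at ωB97M-V/def2-TZVP//B3LYP-D3(BJ)/def2-SVP. For the bare electronic energy, the calculation gives a barrier of 33.8 kcal/mol in electronic energy above the reactant at its lowest located minimum at ωB97M-V/def2-TZVP//B3LYP-D3(BJ)/def2-SVP in the gas phase. Zero-point energy comes first among the corrections, and the saddle point then shows a barrier of 32.1 kcal/mol in electronic energy with zero-point energy above the reactant at its lowest located minimum at ωB97M-V/def2-TZVP//B3LYP-D3(BJ)/def2-SVP in the gas phase. Enthalpy is the next kind, with a barrier of 32.0 kcal/mol in enthalpy above the reactant at its lowest located minimum at ωB97M-V/def2-TZVP//B3LYP-D3(BJ)/def2-SVP in the gas phase. The enthalpy of activation is the enthalpy of the transition state minus that of the reactant, each being electronic energy plus zero-point and thermal energy and the pressure-volume term. Free energy in the harmonic treatment comes to a barrier of 32.4 kcal/mol in free energy (harmonic, 1 atm) above the reactant at its lowest located minimum at ωB97M-V/def2-TZVP//B3LYP-D3(BJ)/def2-SVP in the gas phase. The low modes, treated after Grimme, give a barrier of 32.2 kcal/mol in free energy (low modes after Grimme, 1 atm) above the reactant at its lowest located minimum at ωB97M-V/def2-TZVP//B3LYP-D3(BJ)/def2-SVP in the gas phase. A change of standard state brings the harmonic treatment to a barrier of 32.4 kcal/mol in free energy (harmonic, 1 M) above the reactant at its lowest located minimum at ωB97M-V/def2-TZVP//B3LYP-D3(BJ)/def2-SVP in the gas phase. The same change brings the Grimme treatment to a barrier of 32.2 kcal/mol in free energy (low modes after Grimme, 1 M) above the reactant at its lowest located minimum at ωB97M-V/def2-TZVP//B3LYP-D3(BJ)/def2-SVP in the gas phase.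

Now the geometries stay fixed and the level of theory alone changes. Keeping the structures of the saddle point and of the minima on both sides as B3LYP-D3(BJ)/def2-SVP gave them, the barrier in electronic energy above the reactant at its lowest located minimum in the gas phase is 28.6 kcal/mol at B3LYP-D3(BJ)/def2-SVP, 29.2 kcal/mol at B3LYP/6-31G(d), 35.5 kcal/mol at ωB97X-D/def2-SVP and 33.8 kcal/mol at ωB97M-V/def2-TZVP. Two of the other levels can be set beside the level that supplied the geometries. Set against B3LYP-D3(BJ)/def2-SVP, B3LYP/6-31G(d)//B3LYP-D3(BJ)/def2-SVP moves the barrier, counted from the reactant at its lowest located minimum, by 0.6 kcal/mol, which counts as about the same, both in electronic energy in the gas phase. Set against B3LYP-D3(BJ)/def2-SVP, ωB97X-D/def2-SVP//B3LYP-D3(BJ)/def2-SVP raises the barrier, counted from the reactant at its lowest located minimum, by 6.9 kcal/mol, both in electronic energy in the gas phase.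

What remains is where the step leads. The step has a -1.7 kcal/mol reaction energy in electronic energy between the minima at the two ends of the path at B3LYP-D3(BJ)/def2-SVP in the gas phase. The same step shows a 4.9 kcal/mol reaction energy in electronic energy between the minima at the two ends of the path at ωB97M-V/def2-TZVP//B3LYP-D3(BJ)/def2-SVP in the gas phase.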